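Here is the step, to be read from left to right: `C[C@H:7]1[C:5](=O)[CH:1]=[C:9]1c1ccc(C(F)(F)F)cc1>>C/[CH:7]=[C:9](\c1ccc(C(F)(F)F)cc1)[CH:1]=[C:5]=O`. What sits on and next to the reacting atoms? In the molecule on the left, C7 carries a methyl group and is a stereocentre, C5 carries the ketone oxygen, and C9 carries a phenyl ring with a trifluoromethyl group para to the point of attachment. The step drawn here, read from left to right, is an electrocyclic ring opening of a cyclobutenone to a vinylketene. What exactly is on each side, then? On the left you have `C[C@H:7]1[C:5](=O)[CH:1]=[C:9]1c1ccc(C(F)(F)F)cc1`, a single molecule built around a four-membered ring of carbon atoms. On the right you have `C/[CH:7]=[C:9](/[CH:1]=[C:5]=O)c1ccc(C(F)(F)F)cc1`, also a single molecule, now an open chain with no ring apart from the phenyl ring. Which bond is gone? C5-C7 breaks, and that is the bond that opens the four-membered ring. Which bonds are new? Among the drawn connections there are none: every pair of atoms bonded on the right is already bonded on the left. What changes for the remaining ring bonds is their drawn order. C1-C9, the double bond on the left, drops to a single bond. C5-C1 rises to a double bond, which gives C5 two double bonds, the ketene unit of the product. C9-C7 rises to a double bond as well. C7 is now an alkene carbon, drawn with its methyl group cis to the phenyl ring on C9. Each reaction energy is the difference between the reactant and the product, each at its lowest located minimum: what the product side has, less what the reactant side has; the class is one in which one molecule becomes another; energies, geometries and harmonic frequencies alike come from B3LYP-D3(BJ)/def2-SVP, gas phase; each species counts as an ideal gas at 1 atm, 298.15 K. The electronic reaction energy of this step, 0.0 kcal/mol, becomes -1.8 kcal/mol in free energy: the correction amounts to -1.8 kcal/mol. -1.1 kcal/mol is the entropy term by itself: with the count of molecules unchanged, translation carries over and rotation nearly so; zero-point energy and thermal enthalpy make up the other -0.7 kcal/mol of the correction. Over all 14,077 computed steps in which one molecule becomes another, whatever their class, none larger than 26 non-hydrogen atoms, the corrections centre on a median of 0.0 kcal/mol, with four in five between -1.7 kcal/mol and +2.8 kcal/mol; where no class is known, nothing is added to the electronic reaction energy; keep a margin of 2.8 kcal/mol. Within the class, over 919 counted steps, the correction has its median at -1.8 kcal/mol; -2.7 kcal/mol to -0.9 kcal/mol holds four of five; this step's own correction lies inside that range. To estimate the reaction energy in free energy of a further step of this class, take 1.8 kcal/mol off its electronic reaction energy and allow 0.9 kcal/mol, as far as that range reaches from the median; what the margin covers is the correction's spread, not the error of a reaction energy. On this step the coarser rule adds nothing: 0.0 kcal/mol against -1.8 kcal/mol computed, 1.8 kcal/mol apart, inside the coarser rule's margin of 2.8 kcal/mol. The class's rule on this step: 0.0 kcal/mol less 1.8 kcal/mol gives -1.8 kcal/mol, which is the computed value to the tenth; of the two the class's rule lands nearer.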